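`C[C:5](=O)[O:3]/[CH:4]=[N:8]/c1ccccc1>>C[C:5](=O)[N:8](c1ccccc1)[CH:4]=[O:3]`

`C[C:5](=O)[O:3]/[CH:4]=[N:8]/c1ccc([N+](=O)[O-])cc1>>C[C:5](=O)[N:8](c1ccc([N+](=O)[O-])cc1)[CH:4]=[O:3]`

One class holds both reactions shown: taken from left to right as drawn, either one is a Mumm rearrangement.

The phenyl member and the 4-nitrophenyl member share one reacting core, the four atoms O3, C4, C5 and N8. On the left-hand side of each reaction stands a single molecule. Its acetyl group, with C5 as the carbonyl carbon, is bonded through C5 to O3. O3 is bonded to C4, C4 carries one hydrogen and a double bond to N8, and N8 carries the aryl ring. On the right-hand side stands again a single molecule, an isomer of the first. Here N8 is an amide nitrogen with three groups on it: the acetyl group through C5, the aryl ring, and a formyl group made up of C4 and O3.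

In both reactions the new bond is N8-C5, and O3-C5 is lost. C4-O3 rises to a double bond, and C4-N8 drops to a single bond.

The one group that differs is the group on N8: a phenyl ring in the phenyl member, a 4-nitrophenyl ring in the 4-nitrophenyl member. On both sides of the reaction this ring sits directly on N8, an atom whose bonds change. The nitro group stands on the ring carbon opposite the one bonded to N8, so it lies further off, on no atom whose bonds change.

Which member has the lower, that is the more negative, reaction energy is said only for differences above 1.0 kcal/mol; the four reaction energies are computed at B3LYP-D3(BJ)/def2-SVP for the gas phase; right-hand side less left-hand side, taken between the reactant and the product, each at its lowest located minimum: that is either member's reaction energy; neither kind of energy has structures of its own: structures and harmonic frequencies are those of B3LYP-D3(BJ)/def2-SVP; free energy is meant at 298.15 K, with each molecule as an ideal gas at 1 atm. Taken in electronic energy, the reaction energy is -17.5 kcal/mol in the phenyl member's case and -11.3 kcal/mol in the 4-nitrophenyl member's; the difference comes to 6.2 kcal/mol, and the lower value belongs to the phenyl member. In free energy, -16.8 kcal/mol is computed as the reaction energy of the phenyl member, -11.2 kcal/mol as that of the 4-nitrophenyl member; the difference comes to 5.6 kcal/mol, and the lower value belongs to the phenyl member. The difference, the 4-nitrophenyl member's reaction energy less the phenyl member's, is what a formal exchange would cost or give: the 4-nitrophenyl member's reaction forwards together with the phenyl member's backwards. The step from electronic energy to free energy changes the reaction energy of the phenyl member by +0.7 kcal/mol and that of the 4-nitrophenyl member by +0.1 kcal/mol; the difference reads +6.2 kcal/mol in electronic energy and +5.6 kcal/mol in free energy and so changes by 0.6 kcal/mol. For this class the count runs over 136 pairs, which draw on 109 reactions: 0.6 kcal/mol is the median size of a difference's change, 1.6 kcal/mol that of a reaction energy's shift; in eight pairs out of ten the change is 1.0 kcal/mol or less; of 96 pairs with a lower member in electronic energy, that member is still the lower in free energy in 91, the other one in none, and the call is too close in 5; this pair is part of that count. For one more pair from the class, take the difference as it stands in electronic energy and use that value in free energy: eight pairs out of ten stay within 1.0 kcal/mol; the lower member stays the lower in 91 of 96 pairs that can be ranked; one reaction energy alone shifts by 1.6 kcal/mol in the median, at least double the 0.6 kcal/mol of a difference; what is measured is the change of the kind of energy, not the error of the harmonic treatment. This pair: a change of 0.6 kcal/mol in the difference, within the 1.0 kcal/mol that covers eight pairs in ten; and the phenyl member keeps the lower reaction energy from electronic energy to free energy.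

How often such an estimate holds was counted on some computed cases of the class; for further cases it may hold less often.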